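The forecaster started from the reaction as drawn, `C[C:6]1([N:9]=[C:1]=N)[O:4][CH2:2]1>>[H]/N=[c:1]1/[n:9][c:6]1C.[O:4]=[CH2:2]`. The forecaster thought of it at once as an epoxide falling apart, with a capture inside the same molecule. On the left, C6 stands in a three-membered ring with C2 and O4, and it carries a methyl group and N9 of the carbodiimide. On the right, C2 and O4 have left as formaldehyde. A new three-membered ring of C1, N9 and C6 has closed, with an imine outside the ring on C1.

What does that leave at C6? The forecaster pictured C6 as a carbene-like centre, with C1 closing onto it as the old ring opens. The forecaster reasoned that breaking two bonds of an epoxide would be costly, because the carbon left behind would be electron deficient. The forecaster judged the barrier by the cost of a carbene-forming fragmentation.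

How would the transition state look? The forecaster reasoned that an electrophilic C1 would make a poor partner for an electron-deficient C6. The forecaster concluded that the whole reaction would be uphill electronically. The transition state should then resemble the product and come late. The forecaster expected C6-O4 to be stretched past a bonded value and C1-C6 to be shortened toward a ring bond.

How high is the climb? Unless something else is named, an energy here is an electronic energy at M06-2X/def2-TZVP on geometries from B3LYP-D3(BJ)/def2-SVP in the gas phase, and a barrier is counted from the minimum at the reactant end of the path. Across the whole step the calculation gives a reaction energy in electronic energy between the minima at the two ends of the path at M06-2X/def2-TZVP//B3LYP-D3(BJ)/def2-SVP in the gas phase that comes to 32.6 kcal/mol. The climb to the transition state comes out as an 87.9 kcal/mol barrier in electronic energy above the minimum at the reactant end of the path at M06-2X/def2-TZVP//B3LYP-D3(BJ)/def2-SVP in the gas phase. The blind forecast of 55.0 kcal/mol for the barrier in electronic energy above the minimum at the reactant end of the path at M06-2X/def2-TZVP//B3LYP-D3(BJ)/def2-SVP in the gas phase was 32.9 kcal/mol too low.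

What are the distances at that saddle point? The optimised structure has a single imaginary frequency of 819i cm-1. The new ring bond shows a C1-C6 distance of 1.50 Å at the transition state, and the path ends with a C1-C6 distance of 1.40 Å at the product end of the path. The blind forecast of 1.85 Å for C1-C6 at the transition state was 0.35 Å too long.

The old ring comes next. Its carbon-oxygen bond begins with a C6-O4 distance of 1.42 Å at the reactant end of the path, and the saddle point has a C6-O4 distance of 2.04 Å at the transition state. The forecast of 2.05 Å for C6-O4 was 0.01 Å too long, which counts as a hit.

The carbon-carbon bond of that ring remains. It begins with a C2-C6 distance of 1.47 Å at the reactant end of the path, and the saddle point has a C2-C6 distance of 1.80 Å at the transition state.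

What moves in the imaginary mode? The motion is mainly a matter for the three bonds that form or break. Of the stretching of the three forming and breaking bonds in the imaginary mode, C2-C6 makes up 60%. Of the stretching of the three forming and breaking bonds in the imaginary mode, C1-C6 makes up 21%. Of the stretching of the three forming and breaking bonds in the imaginary mode, C6-O4 makes up 19%.

Now the bond orders. By bond order is meant the Wiberg bond order in the IAO basis, by charge the IAO charge, at B3LYP-D3(BJ)/def2-SVP. The three bonds that form or break show C1-C6 with a bond order of 0.81 at the transition state, C2-C6 with a bond order of 0.52 and C6-O4 with a bond order of 0.19. Inside the new ring and its neighbourhood the calculation has C1-N9 with a bond order of 1.24 and C6-N9 with a bond order of 1.24. The departing formaldehyde unit holds C2-O4 with a bond order of 1.39.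

In what sequence do the bonds change? The path runs in one stage. Along the path C1-C6 changes before C2-C6, and along the path C6-O4 changes before C2-C6.

How far has each bond come at the saddle point? C1-C6 stands at 77% of its change in bond order at the transition state, and C6-O4 stands at 81% of its change in bond order. C2-C6 stands at 47% of its change in bond order. The three forming and breaking bonds have made 68% of their change in bond order on average. The blind forecast that the transition state would be late holds: this is a late transition state.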